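Start with the reaction as drawn: `C[C:9]#[N+:2][S-:5].O=C/[CH:4]=[CH:8]/c1ccco1>>C[C:9]1=[N:2][S:5][C@@H:8](c2ccco2)[C@@H:4]1C=O`. What sits on the reacting atoms? On C9 you find a methyl group; C9 is joined to N2, and N2 is joined to S5. C4 bears the aldehyde group, C8 bears the furan ring, and a double bond joins C4 to C8.

The step drawn here, read from left to right, is a 1,3-dipolar cycloaddition of a nitrile sulfide to an alkene. Partner A is `C[C:9]#[N+:2][S-:5]`, which bears N2, S5 and C9, and partner B is `O=C/[CH:4]=[CH:8]/c1ccco1`, which bears C4 and C8.

Which bonds have to change? Two new bonds are needed: C9-C4 and S5-C8. The product carries a five-membered ring. C4-C8 drops to a single bond, and C9-N2 is drawn as a triple bond on the left and a double bond on the right.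

What would you expect from the structures alone? The forecaster reasoned that the aldehyde group on C4 would make the double bond electron poor and that C8 would be the carbon with the strongest electrophilic character. The furan ring on C8 should reinforce that choice. The sulfur end of the dipole was expected to engage C8, so S5-C8 should stand further along than C9-C4. The S5-C8 distance should still exceed the C9-C4 distance, because sulfur is the larger atom. The forecaster thought the reactive dipole and the small orbital gap to the alkene would make the addition easy.

Now go to the saddle point. How long are the two forming bonds there? The optimised structure has lengths of 2.16 Å for C9-C4 and 2.69 Å for S5-C8 at the transition state. Take C9-C4 now: the forecast of 2.22 Å for C9-C4 came out 0.06 Å too long, which counts as a hit. The forecast of 2.45 Å for S5-C8 came out 0.24 Å too short.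

Bond orders come next. Bond orders are Wiberg bond orders in the IAO basis and charges are IAO charges, at B3LYP-D3(BJ)/def2-SVP. At the saddle point you see C9-C4 with a bond order of 0.31 at the transition state and S5-C8 with a bond order of 0.29. The two bonds drawn as multiple bonds show C9-N2 with a bond order of 2.17 and C4-C8 with a bond order of 1.41. How far has each forming bond come? C9-C4 has covered 33% of the way to its product bond order, and S5-C8 has covered 30% of the way to its product bond order. The blind forecast that S5-C8 would be further along than C9-C4 at the transition state stays open: the calculation does not settle it.

Where on the path are you, then? The saddle point is early, and on average the two forming bonds stand at 32% of their change in bond order at the transition state. Along the path the bonds change in one stage.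

Which partner gives electrons? Partner A has given up 0.08 e of charge at the transition state, and partner B has taken up 0.08 e of charge at the transition state. Look at the frontier orbitals as well: the gap from the HOMO of partner A to the LUMO of partner B at B3LYP-D3(BJ)/def2-SVP, 3.5 eV, is smaller than the gap from the HOMO of partner B to the LUMO of partner A at B3LYP-D3(BJ)/def2-SVP, 6.3 eV.

Energies come in now. Energies are given in electronic energy at B3LYP-D3(BJ)/def2-TZVP//B3LYP-D3(BJ)/def2-SVP in the gas phase, unless something else is named, and a barrier is counted from the separated molecules. What does it cost to bend each partner into shape? The electronic distortion energy of partner B at B3LYP-D3(BJ)/def2-SVP in the gas phase, 6.7 kcal/mol, is smaller than that of partner A, 16.8 kcal/mol. On the other side of the ledger stands an electronic interaction energy of -23.0 kcal/mol between the two distorted partners at the transition state at B3LYP-D3(BJ)/def2-SVP in the gas phase.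

How high is the climb, then? The calculation gives a barrier in electronic energy above the separated molecules at B3LYP-D3(BJ)/def2-TZVP//B3LYP-D3(BJ)/def2-SVP in the gas phase that comes to 3.8 kcal/mol. The blind forecast of 9.5 kcal/mol for the barrier in electronic energy above the separated molecules at B3LYP-D3(BJ)/def2-TZVP//B3LYP-D3(BJ)/def2-SVP in the gas phase came out 5.7 kcal/mol too high. And where does the step end? The path closes the ring with a -28.5 kcal/mol reaction energy in electronic energy between the separate, relaxed molecules of the two sides at B3LYP-D3(BJ)/def2-TZVP//B3LYP-D3(BJ)/def2-SVP in the gas phase. On the same geometries the more reliable ωB97M-V/def2-TZVP gives this step a reaction energy of -41.4 kcal/mol.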